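Two bonds have to be made in `CC[c:2]1o[cH:7][cH:1][cH:9]1.Fc1cc(F)cc([CH:4]=[O:6])c1>>CC[C@@:2]12O[C@@H:7]([CH:1]=[CH:9]1)[C@@H:4](c1cc(F)cc(F)c1)[O:6]2`: C7-C4 and C2-O6. What has to be broken? Nothing outright: C4-O6 drops to a single bond, C7-C1 drops to a single bond, C9-C2 drops to a single bond, and C1-C9 rises to a double bond. C2 carries the ethyl group, and C4 carries the difluorophenyl ring. The step drawn here, read from left to right, is a hetero-Diels-Alder reaction of a diene with a heterodienophile.

What has to be known next is where the saddle point was found. The saddle point and the minima on both sides were optimised at B3LYP-D3(BJ)/def2-SVP; at that saddle point the reacting atoms form a ring of six atoms, and the shape is endo. Every other level named below is a single point on those geometries. Three questions stay open. How high is the barrier at each level? What reaction energy does each level give? How far from the geometries' own level does each barrier stand?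

What follows is electronic energy at B3LYP-D3(BJ)/def2-SVP in the gas phase, with each barrier counted from the separated molecules, wherever nothing else is named. The calculation starts from a 19.7 kcal/mol barrier above the separated molecules, in electronic energy at B3LYP-D3(BJ)/def2-SVP in the gas phase. Is that number enough by itself? A sceptic asks for a check, and the first single point yields a 21.5 kcal/mol barrier above the separated molecules, in electronic energy at M06-2X/def2-TZVP//B3LYP-D3(BJ)/def2-SVP in the gas phase. A second check brings a 17.8 kcal/mol barrier above the separated molecules, in electronic energy at PBE0-D3(BJ)/def2-TZVP//B3LYP-D3(BJ)/def2-SVP in the gas phase. A third check comes to a 19.8 kcal/mol barrier above the separated molecules, in electronic energy at ωB97M-V/def2-TZVP//B3LYP-D3(BJ)/def2-SVP in the gas phase.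

Now the two ends of the step: where does the product stand against the reactants? The optimised structures yield a 5.5 kcal/mol reaction energy between the separate, relaxed molecules of the two sides, in electronic energy at B3LYP-D3(BJ)/def2-SVP in the gas phase. The first single point gives a 2.4 kcal/mol reaction energy between the separate, relaxed molecules of the two sides, in electronic energy at M06-2X/def2-TZVP//B3LYP-D3(BJ)/def2-SVP in the gas phase. The second brings a 0.7 kcal/mol reaction energy between the separate, relaxed molecules of the two sides, in electronic energy at PBE0-D3(BJ)/def2-TZVP//B3LYP-D3(BJ)/def2-SVP in the gas phase. The third shows a 0.0 kcal/mol reaction energy between the separate, relaxed molecules of the two sides, in electronic energy at ωB97M-V/def2-TZVP//B3LYP-D3(BJ)/def2-SVP in the gas phase.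

How far does each barrier stand from the starting number? In electronic energy in the gas phase, the change from B3LYP-D3(BJ)/def2-SVP to M06-2X/def2-TZVP//B3LYP-D3(BJ)/def2-SVP raises the barrier, counted from the separated molecules, by 1.8 kcal/mol. Next, in electronic energy in the gas phase, the change from B3LYP-D3(BJ)/def2-SVP to PBE0-D3(BJ)/def2-TZVP//B3LYP-D3(BJ)/def2-SVP lowers the barrier, counted from the separated molecules, by 1.9 kcal/mol. Finally, in electronic energy in the gas phase, the change from B3LYP-D3(BJ)/def2-SVP to ωB97M-V/def2-TZVP//B3LYP-D3(BJ)/def2-SVP moves the barrier, counted from the separated molecules, by 0.1 kcal/mol: the two values count as about the same.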